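`COC[C:8]1([C:2](=O)[N:6]=[N+:9]=[N-:5])CC1>>COC[C:8]1([N:6]=[C:2]=O)CC1.[N:9]#[N:5]`

`O=[C:2]([N:6]=[N+:9]=[N-:5])[C:8]1(c2ccoc2)CC1>>[N:5]#[N:9].O=[C:2]=[N:6][C:8]1(c2ccoc2)CC1`

Taken from left to right as drawn, each of the two reactions is a Curtius rearrangement.

One group separates the two structures: where the methoxymethyl member carries a methoxymethyl group on C8, the 3-furyl member carries a 3-furyl group. In both members the left-hand side is a single molecule, a cyclopropane whose ring carbon C8 holds that group and an acyl azide. C8 is bonded to the carbonyl carbon C2, C2 to N6, N6 to N9 and N9 to N5. The right-hand side is two molecules: an isocyanate on the cyclopropane ring, and dinitrogen made up of N9 and N5. One new bond appears on the right: C8-N6 forms. Two are gone: C8-C2 breaks and N6-N9 breaks. C2-N6 rises to a double bond, and N9-N5 rises to a triple bond. The changed group stands on C8 on both sides, directly on an atom whose bonds change, next to C2 on the left and next to N6 on the right. In the methoxymethyl member a methylene carbon joins C8, with the oxygen bonded to that carbon. In the 3-furyl member a carbon of the five-membered ring joins C8, and the ring oxygen stands two bonds from that carbon.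

The four reaction energies are electronic energies, computed at B3LYP-D3(BJ)/def2-SVP; in the solvent model no structure is relaxed again: reactants and products stand as optimised in the gas phase; lower means further towards the negative; at 1.0 kcal/mol or less apart, two reaction energies are too close to call; for both members the reaction energy is taken between the separate, relaxed molecules of the two sides, right-hand side less left-hand side.

In the gas phase the reaction energy of the methoxymethyl member is -41.7 kcal/mol and that of the 3-furyl member -41.2 kcal/mol: a difference of 0.5 kcal/mol, too close to call.

The methoxymethyl member's reaction energy in a conductor-like polarizable continuum model of acetonitrile amounts to -42.6 kcal/mol, the 3-furyl member's to -40.8 kcal/mol; the two differ by 1.8 kcal/mol, with the methoxymethyl member the lower.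

The difference, the 3-furyl member's reaction energy less the methoxymethyl member's, is what a formal exchange would cost or give: the 3-furyl member's reaction forwards together with the methoxymethyl member's backwards.

On going from the gas phase to the conductor-like model of acetonitrile the reaction energy of the methoxymethyl member shifts by -0.9 kcal/mol, the one of the 3-furyl member by +0.4 kcal/mol: the difference goes from +0.5 kcal/mol to +1.8 kcal/mol, a change of 1.3 kcal/mol.

For 297 counted pairs from 203 reactions of the class, a reaction energy shifts by 0.6 kcal/mol in the median, a difference by 0.4 kcal/mol (sizes only); eight in ten differences change by 0.9 kcal/mol at most; 148 pairs can be ranked in the gas phase, and in the conductor-like model of acetonitrile the ranking is unchanged in 124, reversed in none and lost, as too close, in 24; the pairs counted for the class include this pair.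

In the case of one more pair from this class, the difference in the conductor-like model of acetonitrile can be put equal to the one in the gas phase, a rule that is off by 0.9 kcal/mol or less eight times out of ten; in 124 of the 148 ranked pairs the lower member stays the same; single reaction energies are shifted more, but less than twice as much: 0.6 kcal/mol against 0.4 kcal/mol in the median; whether the continuum model is right in itself, these counts do not say.

This pair: a change of 1.3 kcal/mol in the difference, outside the 0.9 kcal/mol that covers eight pairs in ten; and a ranking is possible in the conductor-like model of acetonitrile (the methoxymethyl member lower) but not in the gas phase.

How often such an estimate holds was counted on some computed cases of the class; for further cases it may hold less often.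

With the geometries unchanged, a better level, ωB97M-V/def2-TZVP, gives gas-phase reaction energies of -51.2 kcal/mol for the methoxymethyl member and -50.2 kcal/mol for the 3-furyl member.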